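`C[S@@:2](=[O:5])[C:8](C)(CCc1ccco1)[CH3:3]`

Groups on the reacting atoms, read straight off the drawing: sulfur S2 holds a methyl group and O5 besides C8, and C8 holds a methyl group, the methyl carbon C3 and a two-carbon chain besides S2: `C[S@@:2](=[O:5])[C:8](C)(CCc1ccco1)[CH3:3]>>C[S:2][OH:5].C[C:8](CCc1ccco1)=[CH2:3]`. The step drawn here, read from left to right, is a sulfoxide syn elimination. Notes on the left side: the reactant is a single molecule, `C[S@@:2](=[O:5])[C:8](C)([CH3:3])CCc1ccco1`, and S2 is drawn as a stereocentre. C8 bears no hydrogen. C3 carries three hydrogens, and H3 is one of them. The chain on C8 runs through two methylene groups to a furan ring. That ring has five atoms, one of them oxygen, and it is attached through the carbon next to its oxygen. Now the changes. The H3-C3 bond breaks and the H3-O5 bond forms. The C8-S2 bond breaks, and this splits the molecule in two. C3-C8 rises to a double bond, and S2-O5 drops to a single bond. Right side: `C[S:2][OH:5]` is methanesulfenic acid, where S2 has just the methyl group and O5 as neighbours and O5, drawn double-bonded to sulfur on the left, now bears the former H3. The other product, `[CH2:3]=[C:8](C)CCc1ccco1`, is an alkene with C3 as its methylene end and C8 bearing the methyl group and the chain. B3LYP-D3(BJ)/def2-SVP for energies, geometries and harmonic frequencies alike, an ideal gas at 298.15 K and 1 atm; in this class one molecule passes through the saddle point, and barriers count from the reactant at its lowest located minimum. The Gibbs free energy of activation is the electronic barrier plus the changes in zero-point energy and thermal enthalpy, plus the entropy term, which is minus the temperature times the change in entropy. A correction of -4.9 kcal/mol leads from this step's barrier of 23.2 kcal/mol in electronic energy to 18.3 kcal/mol in free energy. A lone molecule gives up neither its translation nor much of its rotation on the way up, so the entropy term stays small: -1.1 kcal/mol. The median of the corrections over 127 counted steps of this class is -4.1 kcal/mol; between -5.0 kcal/mol and -3.4 kcal/mol lie four of five; the step told here lies inside that range. Taking 4.1 kcal/mol off the electronic barrier of each of these steps gave the one in free energy to within 0.9 kcal/mol in at least four cases in five: the margin to keep. Applied here the rule yields 19.1 kcal/mol, the calculation 18.3 kcal/mol; that leaves 0.8 kcal/mol, which is inside the margin. With the geometries unchanged, a better level, ωB97M-V/def2-TZVP, gives this step an electronic barrier of 34.3 kcal/mol.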